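`C[C:2](C)=[N+:9](C1CC1)[B-:7](F)(F)[CH2:1][CH:6]=[CH2:8]`

Six atoms make up the ring in which the bonds change at the saddle point: B7, C1, C6, C8, C2 and N9, and in the calculation that ring has the shape of a boat. The reaction as drawn is `C[C:2](C)=[N+:9](C1CC1)[B-:7](F)(F)[CH2:1][CH:6]=[CH2:8]>>C[C:2](C)([CH2:8][CH:6]=[CH2:1])[N:9](C1CC1)[B:7](F)F`. As drawn, from left to right, this step is a transfer of the allyl group from boron to the imine carbon within the adduct of an allylborane with an imine, over a ring of six, giving an aminoborane.

Look at the left side. Boron B7 carries two fluorines, the allyl chain through C1, and the nitrogen N9, and it bears a formal negative charge. N9 bears the formal positive charge, holds a cyclopropyl group, and is double-bonded to C2, which carries two methyl groups. Along the allyl chain, C6 and C8 are joined by the double bond, and C8 is the free end. On the right side, C8-C2 is a new bond and C1-B7 is lost. C6-C1 rises to a double bond, and C8-C6 drops to a single bond. N9-C2 drops to a single bond as well. The formal charges on B7 and N9 are gone. So the allyl chain ends up on C2, joined through the opposite end from the one that held boron.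

The drawings stop there: they give no energy. The geometries of the saddle point and of the minima on both sides were optimised at B3LYP-D3(BJ)/def2-SVP, and each further level is a single point on those same geometries. How high is the barrier to this step at each level? By how much does the figure differ from one level to the next? And what of the reaction energy?

Unless something else is named, an energy here is an electronic energy at B3LYP-D3(BJ)/def2-SVP in the gas phase and a barrier is counted from the reactant at its lowest located minimum. The first single point keeps the basis set of that level and brings in another functional. In electronic energy in the gas phase, the change from B3LYP-D3(BJ)/def2-SVP to PBE0-D3(BJ)/def2-SVP//B3LYP-D3(BJ)/def2-SVP lowers the barrier, counted from the reactant at its lowest located minimum, by 1.1 kcal/mol. The second single point uses the same functional as the first, with another basis set. In electronic energy in the gas phase, the change from B3LYP-D3(BJ)/def2-SVP to PBE0-D3(BJ)/def2-TZVP//B3LYP-D3(BJ)/def2-SVP moves the barrier, counted from the reactant at its lowest located minimum, by 0.2 kcal/mol: the two values count as about the same. The third returns to the basis set of the first and brings in a third functional. In electronic energy in the gas phase, the change from B3LYP-D3(BJ)/def2-SVP to ωB97X-D/def2-SVP//B3LYP-D3(BJ)/def2-SVP raises the barrier, counted from the reactant at its lowest located minimum, by 3.4 kcal/mol.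

What are the barriers themselves? Level by level, on the geometries optimised at B3LYP-D3(BJ)/def2-SVP, the saddle point's and those of the minima on both sides, the barrier in electronic energy above the reactant at its lowest located minimum in the gas phase comes to 16.9 kcal/mol at B3LYP-D3(BJ)/def2-SVP, 15.8 kcal/mol at PBE0-D3(BJ)/def2-SVP, 17.1 kcal/mol at PBE0-D3(BJ)/def2-TZVP and 20.3 kcal/mol at ωB97X-D/def2-SVP.

The product `[CH2:1]=[CH:6][CH2:8][C:2](C)(C)[N:9]([B:7](F)F)C1CC1` has the allyl chain on C2, and B7 holds its two fluorines and N9. How does it lie against the reactant `C=CC[B-](F)(F)[N+](=C(C)C)C1CC1`? The starting level shows a -15.5 kcal/mol reaction energy in electronic energy between the reactant and the product, each at its lowest located minimum at B3LYP-D3(BJ)/def2-SVP in the gas phase. Next in the same order stands a -16.5 kcal/mol reaction energy in electronic energy between the reactant and the product, each at its lowest located minimum at PBE0-D3(BJ)/def2-SVP//B3LYP-D3(BJ)/def2-SVP in the gas phase. The following level brings a -16.0 kcal/mol reaction energy in electronic energy between the reactant and the product, each at its lowest located minimum at PBE0-D3(BJ)/def2-TZVP//B3LYP-D3(BJ)/def2-SVP in the gas phase, and the line ends on a -17.4 kcal/mol reaction energy in electronic energy between the reactant and the product, each at its lowest located minimum at ωB97X-D/def2-SVP//B3LYP-D3(BJ)/def2-SVP in the gas phase.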